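Student: I keep seeing different values for the barrier of this rearrangement. Which one is "the" barrier?

Let us begin with the molecule, `C/[CH:5]=[CH:8]/[CH2:7][CH2:2]/[CH:1]=[CH:3]/C1CC1`. It holds two carbon-carbon double bonds, C5-C8 and C1-C3, joined through the two methylene carbons C7 and C2. C5 carries a methyl group, and C3 carries a cyclopropyl ring of three carbons. The product is `C[C@H:5]([CH:8]=[CH2:7])[C@H:3](C1CC1)[CH:1]=[CH2:2]`. Reading one drawing against the other: C5-C3 forms, and C7-C2 breaks. C8-C7 rises to a double bond, and so does C2-C1. C5-C8 drops to a single bond, and C1-C3 does the same. C5 and C3 both become stereocentres, each still bearing its own group. At the saddle point the reacting atoms form a ring of six atoms in a chair shape.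

How high is that saddle point, and in which kind of energy is the height quoted? A convention has to be fixed before any value means something: unless something else is named, an energy here is an electronic energy at ωB97M-V/def2-TZVP on geometries from B3LYP-D3(BJ)/def2-SVP in the gas phase, and a barrier is counted from the reactant at its lowest located minimum. In that convention the calculation finds a barrier in electronic energy above the reactant at its lowest located minimum at ωB97M-V/def2-TZVP//B3LYP-D3(BJ)/def2-SVP in the gas phase that comes to 41.5 kcal/mol.

Now walk through the kinds of energy, one at a time. What does the zero-point energy do? Its inclusion leaves a barrier in electronic energy with zero-point energy above the reactant at its lowest located minimum at ωB97M-V/def2-TZVP//B3LYP-D3(BJ)/def2-SVP in the gas phase that comes to 40.6 kcal/mol. The thermal terms come next, and the computed result is a barrier in enthalpy above the reactant at its lowest located minimum at ωB97M-V/def2-TZVP//B3LYP-D3(BJ)/def2-SVP in the gas phase that comes to 39.9 kcal/mol. With the harmonic free energy, going from electronic energy to free energy (harmonic, 1 atm) at B3LYP-D3(BJ)/def2-SVP in the gas phase raises the barrier, counted from the reactant at its lowest located minimum, by 1.4 kcal/mol. The softest vibrations can be handled in another way, and then the saddle point stands at a barrier in free energy (low modes after Grimme, 1 atm) above the reactant at its lowest located minimum at ωB97M-V/def2-TZVP//B3LYP-D3(BJ)/def2-SVP in the gas phase that comes to 42.1 kcal/mol.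

Then there is the standard state. For a dissolved species the free energy is referred to a fixed concentration of one mole per litre, whereas a gas is referred to a fixed pressure of one atmosphere. Does that choice move the value for a step in which one molecule turns into one molecule? With the concentration reference the calculation returns a barrier in free energy (low modes after Grimme, 1 M) above the reactant at its lowest located minimum at ωB97M-V/def2-TZVP//B3LYP-D3(BJ)/def2-SVP in the gas phase that comes to 42.1 kcal/mol.

Finally, the method. What do other levels give for the very same geometries? Side by side, with the saddle point and the minima on both sides kept as optimised at B3LYP-D3(BJ)/def2-SVP, the barrier in electronic energy above the reactant at its lowest located minimum in the gas phase comes to 36.0 kcal/mol at B3LYP-D3(BJ)/def2-SVP, 41.6 kcal/mol at B3LYP/6-31G(d), 41.6 kcal/mol at ωB97X-D/6-311+G(d,p), 42.2 kcal/mol at ωB97X-D/def2-SVP and 41.5 kcal/mol at ωB97M-V/def2-TZVP. Against the level that produced the geometries, going from B3LYP-D3(BJ)/def2-SVP to B3LYP/6-31G(d)//B3LYP-D3(BJ)/def2-SVP, in electronic energy in the gas phase, raises the barrier, counted from the reactant at its lowest located minimum, by 5.6 kcal/mol. Likewise, going from B3LYP-D3(BJ)/def2-SVP to ωB97X-D/6-311+G(d,p)//B3LYP-D3(BJ)/def2-SVP, in electronic energy in the gas phase, raises the barrier, counted from the reactant at its lowest located minimum, by 5.6 kcal/mol. For the remaining pairing, going from B3LYP-D3(BJ)/def2-SVP to ωB97X-D/def2-SVP//B3LYP-D3(BJ)/def2-SVP, in electronic energy in the gas phase, raises the barrier, counted from the reactant at its lowest located minimum, by 6.2 kcal/mol.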